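In `C[CH:2]=[N+:8]=[N-:3].CCC[C:9]#[N:7]>>CCC[C:9]1=[N:7][N:3]=[N:8][C@@H:2]1C`, the bonds that have to be made are C2-C9 and N3-N7, and none has to be broken. The step drawn here, read from left to right, is a 1,3-dipolar cycloaddition of a diazo compound to a nitrile.

What is the diazo compound? It is diazoethane, `C[CH:2]=[N+:8]=[N-:3]`. C2 carries a methyl group and one hydrogen and is double-bonded to N8, and N8 is double-bonded in turn to the terminal atom N3. As drawn, N8 bears a formal positive charge and N3 a formal negative charge. The chain of C2, N8 and N3 is the three-atom unit of this reaction.

What does it meet? The nitrile is butanenitrile, `CCC[C:9]#[N:7]`. Its carbon C9 carries a propyl group and is triple-bonded to the terminal atom N7. No formal charge is drawn on either atom.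

Which atom pairs with which? The two ends of the chain take up the new bonds. C2 bonds to C9, which gives a new carbon-carbon bond. N3 bonds to N7, which gives a new nitrogen-nitrogen bond. N8, the middle atom of the chain, gains no new partner.

What becomes of the bonds already there? C2-N8 drops to a single bond. C9-N7 drops to a double bond. N8-N3 is drawn as a double bond on both sides of the arrow.

What is new in the product? `CCC[C:9]1=[N:7][N:3]=[N:8][C@@H:2]1C` has a ring of five atoms, and the formal charges are gone. C2 keeps its methyl group and hydrogen and is drawn as a stereocentre, and C9 keeps its propyl group.

On geometries from B3LYP-D3(BJ)/def2-SVP throughout: electronic energies in the gas phase, with barriers from the separated molecules. 22.9 kcal/mol at M06-2X/def2-TZVP, 20.8 kcal/mol at ωB97M-V/def2-TZVP: this step's barrier moves by -2.1 kcal/mol between the two. For that change the class's median is -1.8 kcal/mol over 47 steps computed alike; eight of ten lie between -2.9 kcal/mol and -1.0 kcal/mol; this step lies inside that span. In eight of ten or more of these steps the class's median, added to the barrier at M06-2X/def2-TZVP, gave the barrier at ωB97M-V/def2-TZVP to within 1.1 kcal/mol: on a next step of the class computed alike allow for that much. For this step too the sum came within the allowance: 21.1 kcal/mol, 0.3 kcal/mol from its barrier at ωB97M-V/def2-TZVP; without the median added the miss is 2.1 kcal/mol; this step is one of the 47 steps counted.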